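On the left of `c1coc(-c2cn[c:1]([N:8]=[N+:2]=[N-:5])[n:9]c2)c1>>c1coc(-c2cn[c:1]3[n:8][n:2][n:5][n:9]3c2)c1`, C1 is a pyrimidine carbon that carries an azide group through N8 and has the ring nitrogen N9 as a neighbour.

As drawn, from left to right, this step is an azide-tetrazole ring closure.

What is the molecule on the left? It is a pyrimidine with two substituents: the azide group on C1, and a furan ring on the ring carbon across from C1, joined through the furan carbon next to its oxygen. The azide chain runs N8, N2, N5, with a formal positive charge on N2 and a formal negative charge on N5. The bond from N2 to N5 is drawn double.

What is the molecule on the right? It is a bicycle drawn with no formal charges. A tetrazole ring of five members is fused to the six-membered pyrimidine ring. The two rings have C1 and N9 in common.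

Which bonds differ between the two sides? One bond is new: N9-N5 forms, and the ring C1, N8, N2, N5, N9 closes. No bond is gone.

What surrounds the atoms of that new bond? N9 has two neighbours on the left, C1 and a ring carbon bearing hydrogen, and three on the right. N5 has one neighbour on the left, N2, and two on the right.

Both levels are run on one set of geometries, from B3LYP-D3(BJ)/def2-SVP; electronic energies in the gas phase are used throughout; each reaction energy is taken between the reactant and the product, each at its lowest located minimum.

This step's reaction energy is 6.0 kcal/mol at B3LYP-D3(BJ)/def2-SVP and 0.6 kcal/mol at ωB97M-V/def2-TZVP; that is a shift of -5.4 kcal/mol.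

Among the 401 steps counted for this class, shifts run from -6.2 kcal/mol to -5.1 kcal/mol in eight cases of ten, with a median of -5.7 kcal/mol; this step is among those counted and lies inside that span.

Given a further step of the class, the class's rule gives its reaction energy at ωB97M-V/def2-TZVP as the one at B3LYP-D3(BJ)/def2-SVP less 5.7 kcal/mol, usually to within 0.6 kcal/mol (how far the span above reaches from its median); that margin is on the change of level alone.

Applied to this step, the rule turns 6.0 kcal/mol into 0.3 kcal/mol (less 5.7 kcal/mol), against 0.6 kcal/mol at ωB97M-V/def2-TZVP; the difference, 0.3 kcal/mol, is inside the margin.

How often such an estimate holds was counted on some computed cases of the class; for further cases it may hold less often.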